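`CS(=O)(=O)[N:8]=[N+:9]=[N-:3].CN(C)[C:4]#[C:5]C`

Look at the two bonds that have to be made, N8-C5 and N3-C4, in this reaction: `CS(=O)(=O)[N:8]=[N+:9]=[N-:3].CN(C)[C:4]#[C:5]C>>CN(C)[c:4]1[n:3][n:9][n:8](S(C)(=O)=O)[c:5]1C`. As drawn, from left to right, this step is a 1,3-dipolar cycloaddition of an azide to an alkyne. Now read the two partners atom by atom, as you would at the board. In the azide, `CS(=O)(=O)[N:8]=[N+:9]=[N-:3]`, you have a chain of three nitrogens, with N8 bonded to the sulfur of the methylsulfonyl group and N3 at the free end. N9 carries a formal positive charge and N3 a formal negative one. In the alkyne, `CN(C)[C:4]#[C:5]C`, C4 and C5 are joined by a triple bond; C4 bears the dimethylamino group and C5 bears the methyl group. Keep these labels in view. The drawing pairs N8 with C5 and N3 with C4, so the nitrogen with the sulfonyl group ends up next to the carbon with the methyl group, and the free end of the chain ends up next to the carbon with the dimethylamino group.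

Now the other side of the arrow: `CN(C)[c:4]1[n:3][n:9][n:8](S(C)(=O)=O)[c:5]1C`. This molecule holds a five-membered ring, in which three ring atoms are nitrogen and two are carbon. N9 is bonded to both N8 and N3, and C4 stays bonded to C5. Count the atoms on each side, and you will find that every atom of the two partners stands in the product.

What is open, then, is the path between these structures: where its transition state lies, what it costs in energy, and how the atoms stand along the way. To talk about that, you need two conventions. Unless something else is named, an energy here is an electronic energy at B3LYP-D3(BJ)/def2-SVP in the gas phase and a barrier is counted from the complex of the two partners. By bond order is meant the Wiberg bond order in the IAO basis, by charge the IAO charge.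

Where does the transition state lie? The transition state lies at 30% of the stretch of the path in which the bonds change. What do N8-C5 and N3-C4 look like at that point? 30% into the stretch of the path in which the bonds change, the electronic energy at B3LYP-D3(BJ)/def2-SVP in the gas phase stands at 24.9 kcal/mol above the complex of the two partners; N8-C5 is 2.22 Å long (bond order 0.26), N3-C4 is 2.20 Å long (0.29). How high is the climb to it? The calculation gives a barrier of 24.9 kcal/mol above the complex of the two partners, in electronic energy at B3LYP-D3(BJ)/def2-SVP in the gas phase. Right beside it comes a barrier of 28.1 kcal/mol above the complex of the two partners, in electronic energy at ωB97M-V/def2-TZVP//B3LYP-D3(BJ)/def2-SVP in the gas phase. Is this transition state early or late? Early or late is judged here by the bond orders: on average the two forming bonds have come 22% of their way at the transition state (early under 40%, late over 60%), which makes it early; the place on the way, in per cent of the stretch, is a second measure. Along the path the bonds change in one stage.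

How do N8-C5 and N3-C4 stand past the transition state? 76% into the stretch of the path in which the bonds change, the electronic energy at B3LYP-D3(BJ)/def2-SVP in the gas phase stands at 10.6 kcal/mol below the complex of the two partners; N8-C5 is 1.75 Å long (bond order 0.84), N3-C4 is 1.59 Å long (0.96). At 76% of that stretch the path is not yet at its end: the energy there lies 48.7 kcal/mol above the minimum at the product end of the path. For the step, the calculation finds a reaction energy of -59.3 kcal/mol between the minima at the two ends of the path, in electronic energy at B3LYP-D3(BJ)/def2-SVP in the gas phase.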